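At the reactant end of the path lies a bridged lactone, `CNC(=O)[C@H]1C[C@H:5]2[CH:1]=[C:6](C(=O)OC)[C@@H:7]1[O:9][C:3]2=O`. Read the labels around the carbocycle: C5 is joined to C1, C1 carries a double bond to C6, C6 is joined to C7, and two further ring carbons, one bearing the methylamide group and then a methylene, lead from C7 back to C5. That makes a six-membered ring. The ester group stands on C6. Across the ring runs a two-atom bridge: O9 is attached to C7, C3 is attached to C5, and O9 and C3 are joined to each other, with C3 also carrying a carbonyl oxygen.

The step as drawn runs `CNC(=O)[C@H]1C[C@H:5]2[CH:1]=[C:6](C(=O)OC)[C@@H:7]1[O:9][C:3]2=O>>CNC(=O)[C@H]1C[CH:5]=[CH:1][C:6](C(=O)OC)=[CH:7]1.O=[C:3]=[O:9]`. The step drawn here, read from left to right, is a retro-Diels-Alder loss of carbon dioxide from the bicyclic adduct of a 2-pyrone and an alkene.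

Reading the two sides against each other, two bonds break: C5-C3 and C7-O9. The bridge leaves as `O=[C:3]=[O:9]`, and O9-C3 rises to a double bond in it. The ring remains as `CNC(=O)[C@@H]1[CH:7]=[C:6](C(=O)OC)[CH:1]=[CH:5]C1`. In that ring C5-C1 rises to a double bond, C6-C7 rises to a double bond, and C1-C6 drops to a single bond. The ester group stays on C6, and the methylamide group stays on its ring carbon.

Three things remain open, and the path takes them in turn: the place of the transition state, its height, and the way the two breaking bonds share out their change. From here on those two bonds are followed by their labels. What follows is electronic energy at B3LYP-D3(BJ)/def2-SVP in the gas phase wherever nothing else is named, with each barrier counted from the minimum at the reactant end of the path. For the bonds, charges are IAO charges and bond orders are Wiberg bond orders in the IAO basis.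

Look at C5-C3 and C7-O9 on the climb: at 27% of the stretch of the path in which the bonds change the electronic energy at B3LYP-D3(BJ)/def2-SVP in the gas phase is 25.7 kcal/mol above the minimum at the reactant end of the path, with C5-C3 at 1.60 Å (bond order 0.84), C7-O9 at 1.90 Å (0.62).

Where does the transition state lie? The transition state comes at 52% of the stretch of the path in which the bonds change.

How high does it stand? The calculation gives a barrier of 33.8 kcal/mol in electronic energy above the minimum at the reactant end of the path at B3LYP-D3(BJ)/def2-SVP in the gas phase. Beside this stands a barrier of 40.1 kcal/mol in electronic energy above the minimum at the reactant end of the path at ωB97M-V/def2-TZVP//B3LYP-D3(BJ)/def2-SVP in the gas phase.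

Do C5-C3 and C7-O9 change together or one after the other? Along the path C5-C3 lags behind C7-O9. In numbers, C7-O9 reaches half of its change at 39% of the stretch of the path in which the bonds change, and C5-C3 reaches half of its change at 57% of that stretch. Along the path the bonds change in one stage.

Beyond the transition state the atoms to look at are again C5, C3, C7 and O9: at 77% of the stretch of the path in which the bonds change the electronic energy at B3LYP-D3(BJ)/def2-SVP in the gas phase is 25.1 kcal/mol above the minimum at the reactant end of the path, with C5-C3 at 2.14 Å (bond order 0.21), C7-O9 at 2.31 Å (0.08).

At 77% of that stretch the path is not yet at its end: the energy there lies 29.4 kcal/mol above the minimum at the product end of the path. The calculation finds a -4.3 kcal/mol reaction energy in electronic energy between the minima at the two ends of the path at B3LYP-D3(BJ)/def2-SVP in the gas phase.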